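Start with what sits on the reacting atoms in `O=[C:1]=[C:8](Cl)Cl.C[C:9]#[C:2]c1ccoc1>>C[C:9]1=[C:2](c2ccoc2)[C:1](=O)[C:8]1(Cl)Cl`. The step drawn here, read from left to right, is a [2+2] cycloaddition of a ketene with an alkyne to a cyclobutenone. What do you see on the left? The first molecule, `O=[C:1]=[C:8](Cl)Cl`, is the ketene: C1 carries the oxygen through a double bond and is doubly bonded to C8, and C8 carries two chlorine atoms. The second, `C[C:9]#[C:2]c1ccoc1`, is the alkyne: C9 carries a methyl group, and C2 carries a furan ring, attached through a ring carbon one atom away from the ring oxygen. Which bonds change? Two bonds form: C8-C9 joins the carbon with the chlorines to the carbon with the methyl group, and C1-C2 joins the carbon with the oxygen to the carbon with the furan ring. C8-C1 drops to a single bond, and C2-C9, triple in the alkyne, drops to a double bond. What is new in `C[C:9]1=[C:2](c2ccoc2)[C:1](=O)[C:8]1(Cl)Cl`? You now have a four-membered ring of C1, C2, C9 and C8, with a ring carbonyl at C1.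
The geometries come from B3LYP-D3(BJ)/def2-SVP; the barriers, electronic energies in the gas phase, count from the separated molecules. At B3LYP-D3(BJ)/def2-SVP this step's barrier is 8.2 kcal/mol, at B3LYP-D3(BJ)/def2-TZVP 11.0 kcal/mol: a move by +2.8 kcal/mol. Eight of ten of the 102 steps of its class computed alike show a move between +2.2 kcal/mol and +4.3 kcal/mol, with a median of +3.0 kcal/mol: this step lies inside that span. On a next step computed alike the B3LYP-D3(BJ)/def2-SVP barrier and the class's median together estimate the barrier that B3LYP-D3(BJ)/def2-TZVP would give, allowance 1.3 kcal/mol: it held in eight of ten or more of these steps. Left as they are, this step's two barriers are 2.8 kcal/mol apart; with the median added the sum reads 11.2 kcal/mol and misses by 0.2 kcal/mol: within the allowance. This step is not among the 102 steps counted.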